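In `C/[N:2]=[C:4](\c1cccc(C#N)c1)[N:6]=[N+:3]=[N-:7]>>C[n:2]1[c:4](-c2cccc(C#N)c2)[n:6][n:3][n:7]1`, a methyl group sits on N2, and C4 carries a phenyl ring with a cyano group meta to the point of attachment. The step drawn here, read from left to right, is an azide-tetrazole ring closure.

The reactant `C/[N:2]=[C:4](/[N:6]=[N+:3]=[N-:7])c1cccc(C#N)c1` is an imidoyl azide. N2 is doubly bonded to C4, and the azide chain stands on C4 through N6, with N3 as its central atom and N7 as its terminal atom. The five atoms N2, C4, N6, N3 and N7 form an open chain, with N2 and N7 as its two ends. The azide chain carries a formal positive charge on N3 and a formal negative charge on N7. The product `C[n:2]1[n:7][n:3][n:6][c:4]1-c1cccc(C#N)c1` is a tetrazole, a five-membered ring of four nitrogen atoms and one carbon atom, and it is drawn with no formal charges. The new bond is N2-N7, which joins the two ends of the chain and closes the ring. No bond between two atoms is lost outright. Written with localised bonds, the product has a new arrangement of double bonds around C4: N2-C4 drops to a single bond, and C4-N6 rises to a double bond, while the adjoining N6-N3 drops to a single bond. The formal charges on N3 and N7 are gone on the product side.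

Throughout this class one molecule becomes another; each reaction energy is the difference between the reactant and the product, each at its lowest located minimum: what the product side has, less what the reactant side has; the level is B3LYP-D3(BJ)/def2-SVP in the gas phase, for geometries and harmonic frequencies too; 298.15 K, every species an ideal gas at 1 atm. In electronic energy the reaction energy is -17.7 kcal/mol, in free energy -15.3 kcal/mol: this step's correction comes to +2.4 kcal/mol. By itself the entropy term is +1.4 kcal/mol: no molecule is gained or lost, so little free motion is traded for vibration or back; beside the entropy term stands +1.0 kcal/mol of zero-point energy and thermal enthalpy. For the 14,077 computed steps of whatever class in which one molecule becomes another, the largest with 26 non-hydrogen atoms, 0.0 kcal/mol is the median correction, and from -1.7 kcal/mol to +2.8 kcal/mol lie four in five; a step of an unknown class can go by its electronic reaction energy alone, give or take 2.8 kcal/mol. Within the class, over 401 counted steps, the correction has its median at +2.2 kcal/mol; +1.9 kcal/mol to +2.7 kcal/mol holds four of five; this step lies inside that range. For a further step of the class: add 2.2 kcal/mol to its electronic reaction energy to obtain the one in free energy; margin 0.5 kcal/mol (how far that range reaches from its median); such a margin covers the correction alone and says nothing of how accurate either reaction energy is. Here the rule by the count of molecules leaves -17.7 kcal/mol as it stands, and the calculation gives -15.3 kcal/mol: a gap of 2.4 kcal/mol, inside that rule's margin of 2.8 kcal/mol. By the class's rule the estimate is -17.7 kcal/mol plus 2.2 kcal/mol, or -15.5 kcal/mol: a gap of 0.2 kcal/mol to the computed -15.3 kcal/mol, inside that rule's margin of 0.5 kcal/mol; of the two the class's rule lands nearer.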